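Student: When someone quotes the barrier of this step, which number do they actually mean?

Tutor: Look at the bonds that have to change in `C1CC1[C:6]#[N+:2][O-:3].C1CC[C:1](=[S:9])C1>>C1CC[C:1]2(C1)[O:3][N:2]=[C:6](C1CC1)[S:9]2`: C6-S9 and O3-C1 form. No bond breaks outright: S9-C1 drops to a single bond and C6-N2 drops to a double bond. The product holds a new ring of five atoms, C1, O3, N2, C6 and S9, and C1 now belongs to two rings. The three-membered ring on C6 and the carbon ring through C1 are carried along as they are.

The step drawn here, read from left to right, is a 1,3-dipolar cycloaddition of a nitrile oxide to a thiocarbonyl group.

Your question splits into smaller ones. How high does the saddle point stand? In which kind of energy is that height given? And from which starting point is it counted?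

We need a convention before any figure: the level is ωB97M-V/def2-TZVP//B3LYP-D3(BJ)/def2-SVP in the gas phase, the energies are given in electronic energy and a barrier is counted from the separated molecules, unless something else is named. On that footing the step has a 2.9 kcal/mol barrier above the separated molecules, in electronic energy at ωB97M-V/def2-TZVP//B3LYP-D3(BJ)/def2-SVP in the gas phase.

Now walk through the kinds of energy, one at a time, keeping the saddle point and the separated molecules as they are. Next comes a 3.7 kcal/mol barrier above the separated molecules, in electronic energy with zero-point energy at ωB97M-V/def2-TZVP//B3LYP-D3(BJ)/def2-SVP in the gas phase. The following entry is a 3.4 kcal/mol barrier above the separated molecules, in enthalpy at ωB97M-V/def2-TZVP//B3LYP-D3(BJ)/def2-SVP in the gas phase. Then we reach a 16.1 kcal/mol barrier above the separated molecules, in free energy (harmonic, 1 atm) at ωB97M-V/def2-TZVP//B3LYP-D3(BJ)/def2-SVP in the gas phase. What about the low modes? Their treatment gives a 16.8 kcal/mol barrier above the separated molecules, in free energy (low modes after Grimme, 1 atm) at ωB97M-V/def2-TZVP//B3LYP-D3(BJ)/def2-SVP in the gas phase.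

One choice remains. A standard state names the reference condition at which each species is taken to stand, and for dissolved molecules that reference is a fixed molar concentration. With this reference the harmonic treatment gives a 14.2 kcal/mol barrier above the separated molecules, in free energy (harmonic, 1 M) at ωB97M-V/def2-TZVP//B3LYP-D3(BJ)/def2-SVP in the gas phase. The low-mode treatment gives a 14.9 kcal/mol barrier above the separated molecules, in free energy (low modes after Grimme, 1 M) at ωB97M-V/def2-TZVP//B3LYP-D3(BJ)/def2-SVP in the gas phase.

Now the starting point. Where else can the count begin? The calculation places an 11.0 kcal/mol barrier above the complex of the two partners, in electronic energy at ωB97M-V/def2-TZVP//B3LYP-D3(BJ)/def2-SVP in the gas phase. Its counterpart for the same start is a 13.0 kcal/mol barrier above the complex of the two partners, in free energy (harmonic, 1 M) at ωB97M-V/def2-TZVP//B3LYP-D3(BJ)/def2-SVP in the gas phase.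

How far apart do the two starting points lie? Counted from the complex of the two partners the barrier in electronic energy at B3LYP-D3(BJ)/def2-SVP in the gas phase is 11.2 kcal/mol higher than counted from the separated molecules. One caution: in a basis of this size each partner borrows the other's basis functions once the two are close, which lowers the complex and the transition state by a few kcal/mol against the separated molecules (basis-set superposition).

Finally, where does the step lead? The path ends with a -39.0 kcal/mol reaction energy between the minima at the two ends of the path, in electronic energy at ωB97M-V/def2-TZVP//B3LYP-D3(BJ)/def2-SVP in the gas phase. The geometry method gives a -29.2 kcal/mol reaction energy between the minima at the two ends of the path, in electronic energy at B3LYP-D3(BJ)/def2-SVP in the gas phase.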